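The forecaster could see the structures and the bonds that change, and it could see no number of the calculation. The reaction as drawn is `Cc1ccc([C:9]2=[CH:1][CH2:3][C:8](=O)[O:4][C@@H:6]2C)cc1>>Cc1ccc(/[C:9]([CH:1]=[CH2:3])=[CH:6]\C)cc1.O=[C:8]=[O:4]`. The step drawn here, read from left to right, is a retro-hetero-Diels-Alder loss of carbon dioxide from a 3,6-dihydro-2-pyranone to a diene.

What can be read off the drawing? The reactant is a six-membered ring holding one oxygen, with a carbonyl group next to that oxygen and one carbon-carbon double bond. An aryl ring bearing a methyl group stands on C9, and a methyl group stands on C6. C1 is doubly bonded to C9 in the reactant. C3-C8 breaks and C6-O4 breaks, and carbon dioxide leaves with C8 and O4. On the diene side, C3-C1 rises to a double bond, C9-C6 rises to a double bond, and C1-C9 drops to a single bond. O4-C8 rises to a double bond as well.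

What would somebody with only this drawing conclude? The forecaster reasoned that carbon dioxide was an extremely stable fragment. It reasoned that the aryl ring on C9 would conjugate with the new diene. The step should then be strongly exothermic, and that should pull the transition state toward the reactant side and lower the barrier. Both breaking bonds would still need real stretching before the new bonds could pay for it. The forecaster concluded that the transition state would be early. The barrier was expected to reflect that stretching, eased by the exothermic drive. The forecaster reasoned that oxygen was the smaller atom and that its bond started shorter, so C6-O4 should stand shorter than C3-C8 at the transition state. The forecaster guessed a figure for the barrier and one for each length.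

What does the saddle point really look like? The first thing to know is the carbon-carbon distance. The optimised structures take this bond from C3-C8 at 1.52 Å at the reactant end of the path to C3-C8 at 1.75 Å at the transition state. The forecast of 2.25 Å for C3-C8 was 0.50 Å too long.

And the carbon-oxygen distance? Here the computed path runs from C6-O4 at 1.44 Å at the reactant end of the path to C6-O4 at 2.21 Å at the transition state. The forecast of 2.05 Å for C6-O4 was 0.16 Å too short.

A distance is one thing and bonding another, and a measure has to be named: charges are IAO charges and bond orders are Wiberg bond orders in the IAO basis, at B3LYP-D3(BJ)/def2-SVP. What is left of the breaking bonds at the saddle point? The optimised structure has C3-C8 with a bond order of 0.64 at the transition state and C6-O4 with a bond order of 0.26. How much of the road is that? C3-C8 has covered 34% of the way to its product bond order, and C6-O4 has covered 72% of the way to its product bond order. On average the two breaking bonds stand at 53% of their change in bond order. The blind forecast that the transition state would be early does not hold: this is a central transition state.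

As for the sequence, along the path C6-O4 changes before C3-C8, and C6-O4 is further along than C3-C8 at the transition state. How many stages does the path have? The path runs in one stage.

What of the bonds on the receiving side? The diene carbons show C3-C1 with a bond order of 1.28 at the transition state, C9-C6 with a bond order of 1.40 and C1-C9 with a bond order of 1.42. The emerging carbon dioxide appears with O4-C8 with a bond order of 1.50.

Does charge shift along the carbon-oxygen bond? For the oxygen the calculation has -0.34 e on O4 at the reactant end of the path and then -0.47 e on O4 at the transition state. On the carbon side stand 0.10 e on C6 at the reactant end of the path and then 0.07 e on C6 at the transition state.

One question remains, and it is the one that costs energy: how high is the pass? Unless something else is named, an energy here is an electronic energy at ωB97M-V/def2-TZVP on geometries from B3LYP-D3(BJ)/def2-SVP in the gas phase, and a barrier is counted from the minimum at the reactant end of the path. The step as a whole carries a reaction energy of 0.8 kcal/mol in electronic energy between the minima at the two ends of the path at ωB97M-V/def2-TZVP//B3LYP-D3(BJ)/def2-SVP in the gas phase. At this level and between these minima, the step is nearly thermoneutral, not strongly exothermic as the forecaster had expected. The climb to the saddle point comes to a 40.9 kcal/mol barrier in electronic energy above the minimum at the reactant end of the path at ωB97M-V/def2-TZVP//B3LYP-D3(BJ)/def2-SVP in the gas phase. The blind forecast of 34.0 kcal/mol for the barrier in electronic energy above the minimum at the reactant end of the path at ωB97M-V/def2-TZVP//B3LYP-D3(BJ)/def2-SVP in the gas phase was 6.9 kcal/mol too low.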